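What could the forecaster see, and what not? It had the two drawn molecules, the list of bonds that change, and the method by which the answer would be obtained. It had no energy, no length and no bond order from the calculation. The whole step is `[H]/N=C/[C:1](=[CH2:3])/[C:6](CC)=[N:9]/[H].[H][H]>>[H]/N=C/[C:1]([CH3:3])=[C:6](\CC)[NH2:9]`.

Which molecule is which? In the naming used here, partner A is `[H][H]`, which bears Ha and Hb, and partner B is `[H]/N=C/[C:1](=[CH2:3])/[C:6](CC)=[N:9]/[H]`, which bears C1, C3, C6 and N9. In partner B the methylene carbon C3 is doubly bonded to C1, C1 is singly bonded to C6, and C6 is doubly bonded to N9. C1 also carries a second imine group, and C6 carries an ethyl group.

Which bonds must change? C3-Ha forms, N9-Hb forms, and Hb-Ha breaks. In the drawn structures C3-C1 drops to a single bond, C6-N9 drops to a single bond, and C6-C1 rises to a double bond. The reacting atoms Ha, Hb, N9, C6, C1 and C3 close a ring of six atoms at the transition state.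

How high did the forecaster put the barrier? The forecaster reasoned that a cyclic transfer of six electrons could run without radicals or ions. It expected a costly climb all the same, since the strong and nonpolar bond of the hydrogen molecule would have to stretch before either new bond had gained strength. It thought that the conjugation of the four-atom chain would be given up in part on the way. The forecaster argued that the nitrogen end would polarize the hydrogen molecule, so that the barrier should come out below that of an all-carbon chain.

What lengths did it picture at the saddle point? The forecaster pictured Hb-Ha as clearly stretched beyond its normal length. It expected C3-Ha to be still long there.

Where on the path did it place the transition state? The forecaster judged that bond making and bond breaking would be in balance, so that the transition state should be central.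

What geometry does the calculation give? At the start the hydrogen molecule has Hb-Ha at 0.76 Å at the reactant end of the path. The saddle point shows 1.74 Å for C3-Ha and 1.46 Å for N9-Hb and 0.93 Å for Hb-Ha at the transition state. The new bonds end as C3-Ha at 1.11 Å at the product end of the path and N9-Hb at 1.01 Å.

How far have the bonds changed at that point? A word on the measure: bond orders are Wiberg bond orders in the IAO basis and charges are IAO charges, at B3LYP-D3(BJ)/def2-SVP. By that measure, the three forming and breaking bonds have made 37% of their change in bond order on average at the transition state. On the course of the changes, along the path the bonds change in one stage.

How high is the climb? For the energies, the level is M06-2X/def2-TZVP//B3LYP-D3(BJ)/def2-SVP in the gas phase and the energies are given in electronic energy, unless something else is named; a barrier is counted from the complex of the two partners. The calculation gives a barrier of 28.7 kcal/mol in electronic energy above the complex of the two partners at M06-2X/def2-TZVP//B3LYP-D3(BJ)/def2-SVP in the gas phase. Across the whole step it gives a reaction energy of -37.5 kcal/mol in electronic energy between the minima at the two ends of the path at M06-2X/def2-TZVP//B3LYP-D3(BJ)/def2-SVP in the gas phase.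

What of the barrier? The blind forecast of 38.0 kcal/mol for the barrier in electronic energy above the complex of the two partners at M06-2X/def2-TZVP//B3LYP-D3(BJ)/def2-SVP in the gas phase came out 9.3 kcal/mol too high.

What of the bond to carbon? The blind forecast of 1.55 Å for C3-Ha at the transition state came out 0.19 Å too short.

What of the bond within partner A? The forecast of 1.05 Å for Hb-Ha came out 0.12 Å too long, which counts as a hit.

What of the place of the saddle point on the path? The blind forecast that the transition state would be central does not hold: the transition state is early.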